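The moving part in each molecule discussed here is a single bond that joins one ring to another. The step, each time, is a biaryl-type turn through the plane.

Case A comes first: `Cc1cc(=O)o[c:4]2c1cc[c:6]([OH:9])[c:3]2-[c:1]1[c:2](=[O:5])oc2cc(O)ccc2[c:8]1C`. Its bond C3-C1 links the benzene ring of one coumarin to the lactone ring of a second coumarin. A further hydroxy group sits on the benzene ring of the second coumarin, well away from the bond, and a further methyl group sits on the lactone ring of the first. Around C3-C1 of case A, C6 bears a hydroxy group, C4 belongs to a fused ring, C8 bears a methyl group and C2 bears a carbonyl oxygen. In the flat form of case A C6 lines up with C2, and C4 with C8.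

Case B follows: `NC(=O)C1(N)CCN(c2ncnc3c2[n:16][c:10](-[c:17]2[c:14](Cl)ccc[cH:15]2)[n:13]3-[c:11]2ccc(Cl)cc2)CC1`. Its bond C10-C17 links the imidazole ring of a purine to a benzene ring. The pyrimidine ring of the purine carries a piperidine, attached through the piperidine nitrogen, and the ring carbon opposite that nitrogen holds an amino group and a carboxamide group. Next to the axis of case B, N13 bears an aryl ring, N16 is bare, C14 bears a chlorine and C15 bears a hydrogen. That aryl ring holds a chlorine of its own, opposite its point of attachment at C11. Going through the plane brings N13 of case B past C15 and N16 past C14.

Case C is the last: `CC(C)c1o[n:24][c:22](-[c:23]2[c:19](Cl)ccc[c:21]2[Cl:20])[c:25]1[CH2:18]Oc1ccc(N(C)C(=O)c2cccc(C(=O)O)c2)c(Cl)c1`. Its bond C23-C22 links a benzene ring to an isoxazole ring, and the isoxazole carries an isopropyl group on the carbon beside its ring oxygen. Around C23-C22 of case C, C19 bears a chlorine, C21 bears a chlorine, N24 is bare and C25 bears a methylene carbon. The methylene carbon C18 leads through an ether oxygen to a chlorinated benzene ring, and that ring bears an amide nitrogen with a methyl group, whose carbonyl is attached to a benzoic acid ring. Going through the plane brings C21 of case C past N24 and C19 past C25.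

They differ far from the moving part too, and the numbers hold all of it. How do the barriers to this turn rank across the cases? The answer rests on computed points along each path.

The medium is the gas phase, the energy electronic, the zero the starting minimum. No DFT was run here: OrbMol v2 is a neural network potential fitted to ωB97M-V/def2-TZVPD data; each barrier comes from one starting conformer only. In each case one way over the top was computed, and others may exist.

Computation gives a 30.0 kcal/mol barrier for case A. Start and end of case A differ by 0.0 kcal/mol and count as level. The twist about C3-C1 of case A goes from about 55° at the outset to 16° at the top and to about 55° at the finish. At the top H9···O5 of case A is down to 1.63 Å. Here H9 is the hydroxy hydrogen on O9, and O5 is the carbonyl oxygen on C2. C6-O9 of case A turns as well on the way.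

The next path crosses a barrier of 7.4 kcal/mol for case B. Start and end of case B differ by 0.4 kcal/mol and count as level. The angle between the two ring planes of case B is about 65° at the outset, 0° at the top and about 65° at the finish. The nearest approach on that side of case B is C11···H15 at 2.24 Å. The atom C11 is the aryl carbon attached to N13, and H15 sits on C15. N13-C11 of case B turns as well on the way.

The last path passes through a saddle point 20.5 kcal/mol above the start for case C. Start and end of case C differ by 0.5 kcal/mol and count as level. The angle between the two ring planes of case C reads 3° at the top, against about 85° at the outset and about 75° at the finish. At the top Cl20···N24 of case C is down to 2.71 Å. The atom Cl20 is the chlorine on C21, and N24 is the isoxazole nitrogen bonded to C22. The motion takes a turn about C25-C18 of case C with it.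

From the lowest barrier to the highest the order is case B, case C, case A.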